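Let us put on the board what the forecaster can see and what it cannot. It sees the two drawings and the list of bonds that change. It sees no length, no bond order, no charge and no energy from any calculation. We read the same drawings ourselves and then listen to its reasoning.

The reactant is `O[C@@H:5]1[CH2:8][O:6][CH2:3][CH2:4]1`, a five-membered ring made of C5, C8, O6, C3 and C4, with a hydroxyl group on C5 and with H4 on C4. The products are `O/[CH:5]=[CH:4]\[CH3:3]` and `[O:6]=[CH2:8]`. Setting the pictures side by side, C4-H4 breaks and C3-H4 forms, C5-C8 breaks, C3-O6 breaks, C5-C4 rises to a double bond and O6-C8 rises to a double bond. Counting H4, C4, C5, C8, O6 and C3, we have a ring of six reacting atoms at the transition state.

From these drawings the forecaster pictured one cyclic transition state in which six electrons would shift around the ring of reacting atoms. It reasoned that no charge separation would be needed. The forecaster reasoned that the hydroxyl group on C5 would stabilise the developing carbon-carbon double bond through its lone pair, and that C5-C8 would break at a lower cost. The forecaster argued that two strong sigma bonds would be given up for two pi bonds, and it expected the barrier to carry that cost. The forecaster held that the geometry of the hydrogen shift from C4 to C3 would add to the barrier. For the lengths the forecaster expected both breaking ring bonds to be stretched yet not severed. It expected the carbon-oxygen bond to be the shorter of the two, since it thought of that bond as the shorter one in the reactant. The forecaster judged that the partial bonds would remain substantial, and it concluded that the transition state would be central.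

Now we wipe that corner of the board and write up the calculation, geometry to begin with. The saddle point shows C3-H4 at 1.33 Å and C4-H4 at 1.31 Å and C5-C8 at 1.68 Å and C3-O6 at 2.48 Å at the transition state. Beside the two heavy-atom bonds we write their reactant lengths, C5-C8 measuring 1.52 Å in the reactant as the data set optimised it and C3-O6 measuring 1.42 Å. For the two bonds to H4, C3-H4 at the transition state, 1.33 Å, and C4-H4, 1.31 Å, are about the same.

How far has each bond come at the saddle point? A word on convention: bond orders are Wiberg bond orders in the IAO basis and charges are IAO charges, at B3LYP-D3(BJ)/def2-SVP on the data set's geometries. For the two ring bonds that break: C3-O6 stands at 76% of its change in bond order at the transition state, and C5-C8 stands at 26% of its change in bond order. For the two bonds to H4: C4-H4 stands at 52% of its change in bond order, and C3-H4 stands at 46% of its change in bond order. On average the four forming and breaking bonds stand at 50% of their change in bond order. On the ring oxygen the calculation gives -0.40 e on O6 in the reactant as the data set optimised it, against -0.61 e on O6 at the transition state. With negative charge building up on O6, the forecaster's guess of no charge separation does not hold.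

How high is the barrier? Here we need energies, and with them a convention: what follows is electronic energy with zero-point energy at ωB97X-D3/def2-TZVP in the gas phase wherever nothing else is named, with each barrier counted from the reactant as the data set optimised it. The energies at ωB97X-D3/def2-TZVP are those of the data set of Grambow, Pattanaik and Green; the set checked that the motion of the imaginary mode fits the bonds that change and reports no path followed down from the saddle point; bond orders, charges and any energy named at B3LYP-D3(BJ)/def2-SVP are ours, on the data set's geometries. The calculation gives a barrier of 86.3 kcal/mol in electronic energy with zero-point energy at ωB97X-D3/def2-TZVP in the gas phase (above the reactant as the data set optimised it). Between the two sides it gives a reaction energy of 15.7 kcal/mol in electronic energy with zero-point energy at ωB97X-D3/def2-TZVP in the gas phase (between the two sides as the data set optimised them). For the way back it gives a reverse barrier of 70.7 kcal/mol in electronic energy with zero-point energy at ωB97X-D3/def2-TZVP in the gas phase (above the products as the data set optimised them together, as one complex).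

We now go down the board item by item. On the height of the barrier: the blind forecast of 63.0 kcal/mol for the barrier in electronic energy with zero-point energy at ωB97X-D3/def2-TZVP in the gas phase (above the reactant as the data set optimised it) came out 23.3 kcal/mol too low. On the carbon-carbon ring bond: the blind forecast of 2.15 Å for C5-C8 at the transition state came out 0.47 Å too long. On the carbon-oxygen ring bond: the forecast of 2.00 Å for C3-O6 came out 0.48 Å too short. On the look of the transition state: the blind forecast that the transition state would be central holds: this is a central transition state.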